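What sits on the reacting atoms, before anything else is asked? The reaction as drawn is `C=[CH:4][CH:8]([OH:7])[NH2:9].O=[C:1]=[NH:2]>>[O:7]=[CH:8][NH2:9].C=[CH:4][C:1](=O)[NH2:2]`. C8 carries the hydroxyl group through O7, the amino group through N9 and the vinyl group through C4. In the other molecule, C1 stands between an oxygen and N2, and N2 bears one hydrogen.

Which bonds have to change? Comparing the two sides settles that much: C4-C1 forms and H7-N2 forms, while C8-C4 breaks and O7-H7 breaks. C8-O7 rises to a double bond, and N2-C1 drops to a single bond. The vinyl group leaves C8 for C1, and H7 passes from O7 to N2. C8 ends up in `NC=O`, C1 in `C=CC(N)=O`. At the saddle point, six of the seven named atoms form a ring, and a bond that changes only in its computed order, C8-N9, lies outside it.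

The saddle point and the minima on both sides were optimised at B3LYP-D3(BJ)/def2-SVP, and every other level here is a single point on those geometries. That leaves three things to establish. How high is the barrier at the geometry's own level? What does each other level give for these same structures? How far does each of those numbers stand from the first? What follows is electronic energy at B3LYP-D3(BJ)/def2-SVP in the gas phase wherever nothing else is named, with each barrier counted from the separated molecules.

This step has a barrier in electronic energy above the separated molecules at B3LYP-D3(BJ)/def2-SVP in the gas phase that comes to 36.3 kcal/mol. Is that the only answer worth writing down? A sceptic asks next for the same basis set with the dispersion term left out. There the calculation has a barrier in electronic energy above the separated molecules at B3LYP/def2-SVP//B3LYP-D3(BJ)/def2-SVP in the gas phase that comes to 42.0 kcal/mol. Two further levels share another basis set, and each must be asked separately. The first of them yields a barrier in electronic energy above the separated molecules at M06-2X/def2-TZVP//B3LYP-D3(BJ)/def2-SVP in the gas phase that comes to 46.2 kcal/mol. The second yields a barrier in electronic energy above the separated molecules at ωB97M-V/def2-TZVP//B3LYP-D3(BJ)/def2-SVP in the gas phase that comes to 47.0 kcal/mol.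

What about the energy between the two sides of the reaction, asked of the same levels in the same order? The geometry's own level delivers a -22.1 kcal/mol reaction energy in electronic energy between the separate, relaxed molecules of the two sides at B3LYP-D3(BJ)/def2-SVP in the gas phase. Its companion on the same basis set gives a -22.6 kcal/mol reaction energy in electronic energy between the separate, relaxed molecules of the two sides at B3LYP/def2-SVP//B3LYP-D3(BJ)/def2-SVP in the gas phase. Of the two further levels, the first brings a -16.8 kcal/mol reaction energy in electronic energy between the separate, relaxed molecules of the two sides at M06-2X/def2-TZVP//B3LYP-D3(BJ)/def2-SVP in the gas phase. The second brings a -18.6 kcal/mol reaction energy in electronic energy between the separate, relaxed molecules of the two sides at ωB97M-V/def2-TZVP//B3LYP-D3(BJ)/def2-SVP in the gas phase.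

Back to the barrier, and to the size of each gap, one level at a time. What is the dispersion term worth at this saddle point? At B3LYP-D3(BJ)/def2-SVP, in electronic energy, the D3(BJ) dispersion term lowers the barrier, counted from the separated molecules, by 5.7 kcal/mol. And the two further levels, taken in the same order? Set against B3LYP-D3(BJ)/def2-SVP, M06-2X/def2-TZVP//B3LYP-D3(BJ)/def2-SVP raises the barrier, counted from the separated molecules, by 9.9 kcal/mol, both in electronic energy in the gas phase. Set against B3LYP-D3(BJ)/def2-SVP, ωB97M-V/def2-TZVP//B3LYP-D3(BJ)/def2-SVP raises the barrier, counted from the separated molecules, by 10.7 kcal/mol, both in electronic energy in the gas phase.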